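`Cn1c(CNc2ccccc2)[n:6][c:2]2c1cc[c:9]([OH:5])[c:8]2-[n:10]1[c:1]([CH3:4])nc[cH:7]1`

We start with the groups beside the bond N10-C8, which joins a benzene ring of a fused bicycle to a separate imidazole ring, and we draw the whole molecule on the board: `Cn1c(CNc2ccccc2)[n:6][c:2]2c1cc[c:9]([OH:5])[c:8]2-[n:10]1[c:1]([CH3:4])nc[cH:7]1`. Around N10-C8, C9 bears a hydroxy group, C2 belongs to a fused ring, C1 bears a methyl group and C7 bears a hydrogen. The fused imidazole ring carries a methyl group on its nitrogen and an arm that ends in a phenyl ring, and we set both aside, away from the moving bond. No bond forms or breaks: this is a rotation around the bond linking two aromatic rings, by way of the flat form. We trace the path with a finger across the drawing. Going through the plane brings C1 past C2 and C7 past C9. The geometries and energies were produced by a neural network potential, OrbMol v2.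

The forecaster treated the hydroxy flank and the fused flank as unequal. The forecaster reasoned that the fused ring splayed N6 outward, away from C8, and that the methyl group on C1 therefore met a bare lone pair rather than a hydrogen, perhaps with a weak attractive contact. The hydroxyl hydrogen, it judged, could point away from the imidazole ring, leaving only O5 against H7 in a tolerable contact. The forecaster still saw the methyl group squeezing past C2 and N6, with the bond N10-C8 stretching and the rings bending to let it through. It also thought that the geometry of the imidazole ring opened the angles and softened the crowding, compared with a biaryl of larger rings. It reckoned that the lost perpendicular arrangement was only partly repaid by conjugation, which it judged weak between nitrogen and aryl. From these reasons it settled on a moderate barrier and a strongly twisted start that stopped short of perpendicular, the flanks being unequal.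

Now we turn to what the calculation gives us. The potential imitates ωB97M-V with def2-TZVPD. We follow the geometry along the turn before we touch any energy. Before the turn the twist about N10-C8 is about 65°, at the transition state 1°, after the turn about 70°. For the twist at the start the guess stood at 70°, about 5° too wide. The dihedral angle C1-N10-C8-C9 measures -179° in the transition structure. Before the turn N10-C8 is 1.41 Å, at the saddle point 1.44 Å, after the turn 1.41 Å. The angle N10-C8-C9 is 122° at all three points. On the board we now mark the methyl hydrogen H4 and the ring nitrogen N6 on one side, then H7 and the oxygen O5 on the other. Where C1 passes C2, H4···N6 closes to 2.41 Å at the saddle. At the saddle point, where C7 meets C9, H7···O5 is down to 1.92 Å. We write the energies beside these structures next. The zero is the starting form, with gas-phase electronic energy. The turn passes over a saddle point 17.7 kcal/mol above the start. The barrier rests on one initial conformer. Counted from the start, the final form is 2.0 kcal/mol higher, leaving a return barrier of 15.7 kcal/mol. A second flat form, C1 beside C9, was left out. On the barrier the forecaster offered 12.0 kcal/mol, which is 5.7 kcal/mol too low.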